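Take the molecule as drawn and go round its ring, `CC[C:3]1=[C:9](OC)[CH2:4][O:5][C:8](=O)[CH2:6]1`. You have six ring atoms: C3, C9, C4, O5, C8 and C6. An ethyl group sits on C3 and a methoxy group sits on C9, and those two carbons are joined by the ring double bond. C4 is a methylene carbon between C9 and the ring oxygen O5. C8 carries the carbonyl oxygen and is bonded to O5, so the ring holds an ester link. C6 is a second methylene carbon, set between C8 and C3. What does the step do to this ring? Here it is as drawn: `CC[C:3]1=[C:9](OC)[CH2:4][O:5][C:8](=O)[CH2:6]1>>CC[C:3]([C:9](OC)=[CH2:4])=[CH2:6].O=[C:8]=[O:5]`. The step drawn here, read from left to right, is a retro-hetero-Diels-Alder loss of carbon dioxide from a 3,6-dihydro-2-pyranone to a diene.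

Compare the two sides and list what must change. C6-C8 breaks and C4-O5 breaks, so the ring opens in two places. C6-C3 rises to a double bond, and C9-C4 rises to a double bond. C3-C9 drops to a single bond. O5-C8 rises to a double bond, and C8 leaves with both its oxygens as carbon dioxide, `O=C=O`. What remains is the diene `[CH2:6]=[C:3](CC)[C:9](=[CH2:4])OC`, still bearing the ethyl group on C3 and the methoxy group on C9.

What would you expect from the structures alone? The forecaster reasoned that the electrons would move round a closed loop, and it expected a single transition state with no intermediate along the path.

Which of the two breaking bonds would stretch ahead of the other? The forecaster reasoned that the methoxy group on C9 would steady positive character at C4 as C4-O5 lengthened, but was probably mistaken, since C9 is the middle carbon of the allyl unit, where a donor cannot share that charge by resonance. It also thought that a carbon-oxygen bond of this kind would be easier to stretch than a carbon-carbon bond. The forecaster argued that the ethyl group on C3 would do little for C6-C8. It concluded that C4-O5 would run ahead of C6-C8.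

How high should the barrier be? The forecaster judged it by what loss of carbon dioxide from rings of this kind should cost, and it expected the methoxy group to take something off that figure. Where should the transition state lie? The forecaster reasoned that release of carbon dioxide would make the step downhill, and it concluded that the transition state would not be late. It pictured both bonds stretched there and guessed a central transition state.

Now to the calculation. Note that what follows is electronic energy at B3LYP-D3(BJ)/def2-SVP in the gas phase wherever nothing else is named, with each barrier counted from the minimum at the reactant end of the path. Bond orders are Wiberg bond orders in the IAO basis. Put your eye on the two breaking bonds and on the energy. 4% into the stretch of the path in which the bonds change, the electronic energy at B3LYP-D3(BJ)/def2-SVP in the gas phase stands at 15.0 kcal/mol above the minimum at the reactant end of the path; C6-C8 is 1.53 Å long (bond order 0.94), C4-O5 is 1.63 Å long (0.83).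

Now turn to the top of the climb. How high is it? The step has a barrier in electronic energy above the minimum at the reactant end of the path at B3LYP-D3(BJ)/def2-SVP in the gas phase that comes to 36.4 kcal/mol. Beside it stands a barrier in electronic energy above the minimum at the reactant end of the path at ωB97M-V/def2-TZVP//B3LYP-D3(BJ)/def2-SVP in the gas phase that comes to 42.6 kcal/mol. The blind forecast of 35.0 kcal/mol for the barrier in electronic energy above the minimum at the reactant end of the path at B3LYP-D3(BJ)/def2-SVP in the gas phase lies 1.4 kcal/mol under the calculated value and counts as a hit.

Where on the path does the transition state lie? The transition state lies at 48% of the stretch of the path in which the bonds change, and the blind forecast that the transition state would be central holds: judged by how far the bond changes have come, the transition state is central.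

Do C4-O5 and C6-C8 change together, or one after the other? C4-O5 is half changed at 37% of the stretch of the path in which the bonds change, and C6-C8 is half changed at 62% of that stretch. For the sequence of the two bonds, the blind forecast that C4-O5 would change before C6-C8 along the path holds: along the path C4-O5 changes before C6-C8. C4-O5 is further along than C6-C8 at the transition state.

How many stages does the path have? The blind forecast that the path would run in one stage holds: the path has a single stage.

Now return to the two breaking bonds, at the next point along the path. 49% into the stretch of the path in which the bonds change, the electronic energy at B3LYP-D3(BJ)/def2-SVP in the gas phase stands at 36.4 kcal/mol above the minimum at the reactant end of the path; C6-C8 is 1.71 Å long (bond order 0.68), C4-O5 is 2.19 Å long (0.27). The point at 49% of that stretch is not the path's end: its energy stands 41.5 kcal/mol above the minimum at the product end of the path. The calculation gives a -5.1 kcal/mol reaction energy in electronic energy between the minima at the two ends of the path at B3LYP-D3(BJ)/def2-SVP in the gas phase.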